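In `CC(=O)[C:3]1=[CH:5][CH:8]=[CH:6][C@H:4]1[Si:2](C)(C)C` the five-membered ring carries two groups on neighbouring carbons. The trimethylsilyl group stands on C4, the one saturated ring carbon, and its silicon is Si2. The acetyl group stands on C3, a doubly bonded ring carbon, and its ketone is conjugated with the ring double bonds C3-C5 and C8-C6. C4 has two ring neighbours, C3 and C6, and the silicon can move to either of them. Both paths start from this structure and both break Si2-C4; they part in the bond that forms.

Path 1 takes the silicon to C6, a ring carbon that bears hydrogen: `CC(=O)[C:3]1=[CH:5][CH:8]=[CH:6][C@H:4]1[Si:2](C)(C)C>>CC(=O)[C:3]1=[CH:4][C@H:6]([Si:2](C)(C)C)[CH:8]=[CH:5]1`. Along this path Si2-C6 forms and Si2-C4 breaks. C4-C3 rises to a double bond, C8-C5 rises to a double bond, C6-C8 drops to a single bond, and C5-C3 drops to a single bond. The product `CC(=O)C1=C[C@H]([Si](C)(C)C)C=C1` keeps the acetyl group on a doubly bonded ring carbon, and its ketone stays conjugated with the ring double bonds.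

Path 2 takes the silicon to C3, the carbon that already bears the acetyl group: `CC(=O)[C:3]1=[CH:5][CH:8]=[CH:6][C@H:4]1[Si:2](C)(C)C>>CC(=O)[C@:3]1([Si:2](C)(C)C)[CH:5]=[CH:8][CH:6]=[CH:4]1`. Along this path Si2-C3 forms and Si2-C4 breaks. C4-C6 rises to a double bond, C5-C8 rises to a double bond, C3-C5 drops to a single bond, and C8-C6 drops to a single bond. In `CC(=O)[C:3]1([Si:2](C)(C)C)[CH:5]=[CH:8][CH:6]=[CH:4]1` C3 is a saturated ring carbon bearing both groups, and the ketone, attached to C3, is conjugated with neither ring double bond.

The forecaster reasoned that the fate of the conjugation and the space around the target carbon would separate the paths. It reasoned that silicon arriving at C3 would press its trimethylsilyl group against the acetyl group already there. That contact should be felt in the transition state as the silicon approached. The developing product of path 2 would also give up the conjugated ketone, and that loss should add to the barrier toward C3. C6 was expected to bring neither penalty, with an open ring carbon as target and the conjugation kept throughout. The forecaster expected that path 1 would have the lower barrier. The forecaster expected a definite size for the gap, with the contact at C3 as its main source.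

What follows is electronic energy at ωB97M-V/def2-TZVP on geometries from B3LYP-D3(BJ)/def2-SVP in the gas phase wherever nothing else is named, with each barrier counted from the reactant at its lowest located minimum. On the order of the two barriers, the blind forecast that path 1 would have the lower barrier holds: the barrier in electronic energy above the reactant at its lowest located minimum at ωB97M-V/def2-TZVP//B3LYP-D3(BJ)/def2-SVP in the gas phase on path 2, 13.2 kcal/mol, is higher than that on path 1, 12.1 kcal/mol. The blind forecast of 3.0 kcal/mol for the gap by which path 1 would lie below the other, both barriers taken in electronic energy above the reactant at its lowest located minimum at ωB97M-V/def2-TZVP//B3LYP-D3(BJ)/def2-SVP in the gas phase, came out 1.9 kcal/mol too large, which counts as a hit.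

The saddle points come next. On path 1 the silicon stands between C4 and C6, and Si2-C6 at the transition state of path 1, 2.21 Å, and Si2-C4, 2.24 Å, are about the same. On path 2 the silicon stands between C4 and C3, and Si2-C3 at the transition state of path 2, 2.26 Å, and Si2-C4, 2.23 Å, are about the same. With both saddle points in view, the two barriers can be set side by side: the barrier in electronic energy above the reactant at its lowest located minimum at ωB97M-V/def2-TZVP//B3LYP-D3(BJ)/def2-SVP in the gas phase of path 2 lies 1.1 kcal/mol above that of path 1. Path 1 is favoured over path 2, of the paths computed.

How far the bonds have moved at the saddle points is the next question, and here bond orders are Wiberg bond orders in the IAO basis, at B3LYP-D3(BJ)/def2-SVP. As for the place of the saddle point along each path, the transition state is central in both paths. The two paths are about the same in the Si2-C4 distance, the mean share of their change in bond order that the two forming and breaking bonds have made and the synchronicity, all at the transition state.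

The paths differ in where they end: path 1 puts the silicon on C6, and path 2 puts silicon and acetyl group on the same carbon, C3. Path 1 has a reaction energy of 2.2 kcal/mol in electronic energy between the separate, relaxed molecules of the two sides at ωB97M-V/def2-TZVP//B3LYP-D3(BJ)/def2-SVP in the gas phase on path 1. Path 2 has a reaction energy of 3.2 kcal/mol in electronic energy between the separate, relaxed molecules of the two sides at ωB97M-V/def2-TZVP//B3LYP-D3(BJ)/def2-SVP in the gas phase on path 2.

One comparison remains, on the functional that supplied the geometries. The barrier in electronic energy above the reactant at its lowest located minimum at B3LYP-D3(BJ)/def2-SVP in the gas phase on path 1, 14.6 kcal/mol, and that on path 2, 15.6 kcal/mol, are about the same.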